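Start with what sits at the reacting atoms in `C[CH:4]=[N+:9]=[N-:1].C[C:8]#[C:3]C(F)F>>C[C@H:4]1[N:9]=[N:1][C:3](C(F)F)=[C:8]1C`. The diazo partner `C[CH:4]=[N+:9]=[N-:1]` carries a methyl group and one hydrogen on its carbon, C4, which is joined to the middle nitrogen N9, with the end nitrogen N1 beyond it. The alkyne `C[C:8]#[C:3]C(F)F` has a different group at each end: C8 bears a methyl group and C3 bears a difluoromethyl group. The step drawn here, read from left to right, is a 1,3-dipolar cycloaddition of a diazo compound to an alkyne. Two bonds form, and they pair the ends of the partners in one definite way: C4 bonds to C8, the methyl-bearing alkyne carbon, and N1 bonds to C3, the carbon with the difluoromethyl group. The C4-N9 bond drops to a single bond, and the triple bond C8-C3 becomes a double bond. What is new in `C[C:8]1=[C:3](C(F)F)[N:1]=[N:9][C@@H:4]1C` is a five-membered ring closed through those two new bonds, and C4, a ring carbon that bears its methyl group and hydrogen, is a stereocentre as drawn. Both barriers are electronic energies in the gas phase, counted from the complex of the two partners, on geometries from B3LYP-D3(BJ)/def2-SVP. 15.5 kcal/mol at B3LYP-D3(BJ)/def2-SVP, 16.1 kcal/mol at B3LYP-D3(BJ)/def2-TZVP: this step's barrier moves by +0.6 kcal/mol between the two. In its class 54 steps are computed alike, median move +0.7 kcal/mol; eight of ten of those steps lie between 0.0 kcal/mol and +1.2 kcal/mol: this step lies inside that span. What carries over to a next step computed alike is the barrier at B3LYP-D3(BJ)/def2-SVP plus the class's median, with an allowance of 0.7 kcal/mol, as an estimate of the barrier at B3LYP-D3(BJ)/def2-TZVP: in eight of ten cases or more a counted step stayed within the allowance. By themselves this step's two barriers differ by 0.6 kcal/mol; counting the median in, the sum is 16.2 kcal/mol, the distance 0.1 kcal/mol: within the allowance. This step is itself among the 54 steps counted.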